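The (trimethylsilyl)methyl member: `C[Si](C)(C)C[C:9](=O)[O:3]/[CH:7]=[CH:2]\[CH:1]=[N:4]\C>>C[Si](C)(C)C[C:9](=O)[N:4](C)/[CH:1]=[CH:2]\[CH:7]=[O:3]`

The 4-pyridyl member: `C/[N:4]=[CH:1]/[CH:2]=[CH:7]\[O:3][C:9](=O)c1ccncc1>>C[N:4](/[CH:1]=[CH:2]\[CH:7]=[O:3])[C:9](=O)c1ccncc1`

Taken from left to right as drawn, each of the two reactions is a 1,5-shift of an acyl group from oxygen to nitrogen.

Same in both members: a chain of N4, C1, C2, C7 and O3, with a methyl group on N4, plus the acyl carbon C9 with its carbonyl oxygen. Left-hand side: an ester, with O3 linking C9 to the chain. C7 is double-bonded to C2, and C1 is double-bonded to N4. Right-hand side: an amide, with N4 bonded to its methyl group, C1 and C9, and an aldehyde at the other end of the chain, where O3 is the carbonyl oxygen on C7.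

Bond changes, the same for both: N4-C9 forms and O3-C9 breaks. As drawn, C1-C2 rises to a double bond and C7-O3 rises to a double bond, while N4-C1 drops to a single bond and C2-C7 drops to a single bond.

The one group changed is the substituent on C9. On both sides it stands directly on C9, an atom whose bonds change. It is two bonds from O3 on the left-hand side and two bonds from N4 on the right-hand side. In the (trimethylsilyl)methyl member, C9 holds a methylene carbon, and the silicon sits on that carbon. In the 4-pyridyl member, C9 holds the ring carbon across from the ring nitrogen.

The same structures, those optimised in the gas phase, are used in both media; lower means further towards the negative; at 1.0 kcal/mol or less apart, two reaction energies are too close to call; both reaction energies are defined alike: the difference between the reactant and the product, each at its lowest located minimum, with the left-hand side subtracted; what is compared throughout is the electronic reaction energy at B3LYP-D3(BJ)/def2-SVP.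

For the reaction energy in the gas phase the calculation returns -6.1 kcal/mol for the (trimethylsilyl)methyl member and -6.5 kcal/mol for the 4-pyridyl member; with a difference of 0.4 kcal/mol no lower member is named.

In a conductor-like polarizable continuum model of acetonitrile the reaction energy of the (trimethylsilyl)methyl member is -9.7 kcal/mol and that of the 4-pyridyl member -8.1 kcal/mol: the (trimethylsilyl)methyl member is lower in reaction energy by 1.6 kcal/mol.

The difference, the 4-pyridyl member's reaction energy less the (trimethylsilyl)methyl member's, is what a formal exchange would cost or give: the 4-pyridyl member's reaction forwards together with the (trimethylsilyl)methyl member's backwards.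

As the medium changes, the (trimethylsilyl)methyl member's reaction energy shifts by -3.6 kcal/mol, the 4-pyridyl member's by -1.6 kcal/mol: the difference goes from -0.4 kcal/mol to +1.6 kcal/mol, a change of 2.0 kcal/mol.

For this class the count runs over 168 pairs, which draw on 147 reactions: this change of medium shifts a reaction energy by 2.0 kcal/mol and the difference within a pair by 1.1 kcal/mol, median sizes; in eight pairs out of ten the difference changes by at most 2.2 kcal/mol; for the 107 pairs that can be ranked in the gas phase, the ranking in the conductor-like model of acetonitrile is the same in 82, reversed in 2 and too close to call in 23; this pair is one of the pairs counted for the class.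

Given a further pair from this class, no correction is applied: the difference in the gas phase is taken over in the conductor-like model of acetonitrile, and eight times out of ten that misses by 2.2 kcal/mol or less; in 82 of the 107 ranked pairs the lower member stays the same; single reaction energies are shifted more, but less than twice as much: 2.0 kcal/mol against 1.1 kcal/mol in the median; the counts compare one setting with the other and give no verdict on the continuum model.

For this pair the rule is off by 2.0 kcal/mol, a miss within the 2.2 kcal/mol that covers eight pairs in ten; the call is too close in the gas phase; in the conductor-like model of acetonitrile the lower reaction energy belongs to the (trimethylsilyl)methyl member.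

How often such an estimate holds was counted on some computed cases of the class; for further cases it may hold less often.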